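Exam question: for the step given below, which bonds change, where on its path does the transition state lie, how high is the barrier, and what is the reaction energy?

Answer. At the reactant end of the path, two separate molecules stand on the left of the arrow, and every bond is as drawn there: `C=C/[CH:9]=[N+:8](\C)[CH2-:2].C/[CH:4]=[CH:1]\CO>>C=C[C@@H:9]1[N:8](C)[CH2:2][C@@H:1](CO)[C@H:4]1C`. As drawn, from left to right, this step is a 1,3-dipolar cycloaddition of an azomethine ylide to an alkene.

In the ylide, `C=C/[CH:9]=[N+:8](\C)[CH2-:2]`, C9 is double-bonded to N8, which carries the positive charge and a methyl group. C2 is a methylene end, joined to N8 and carrying the negative charge, and C9 bears a vinyl group. In the alkene, `C/[CH:4]=[CH:1]\CO`, C4 and C1 share the double bond; C4 bears a methyl group and C1 a hydroxymethyl group.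

On the right of the arrow, C9 is joined to C4, C4 to C1, C1 to C2, C2 to N8 and N8 to C9, so a five-membered ring closes. Two bonds form, C9-C4 and C2-C1. C9-N8 drops to a single bond, C4-C1 drops to a single bond, and the formal charges on N8 and C2 are gone. The vinyl group stays on C9, the methyl groups stay on N8 and C4, and the hydroxymethyl group stays on C1. Each of C9, C4 and C1 carries one hydrogen atom on both sides of the arrow, and C2 carries two. C9, C4 and C1 are drawn as stereocentres in the product. The path in the calculation is the exo one, with the methyl group on C4 as the reference group.

What remains open is how the energy runs between these two ends, and where along that run its highest point stands. Unless the sentence names something else, read every energy as electronic energy at B3LYP-D3(BJ)/def2-SVP in the gas phase and every barrier as measured from the complex of the two partners. The bond orders are of Wiberg's kind, in the IAO basis.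

Where does the transition state lie? The transition state is reached at 34% of the stretch of the path in which the bonds change. In the calculation, the atom pairs to look at are C9-C4 and C2-C1: at 34% of the stretch of the path in which the bonds change, the electronic energy at B3LYP-D3(BJ)/def2-SVP in the gas phase is 3.1 kcal/mol above the complex of the two partners, with C9-C4 at 2.53 Å (bond order 0.21), C2-C1 at 2.36 Å (0.28).

How high is the barrier on this path? The calculation gives a barrier of 3.1 kcal/mol at B3LYP-D3(BJ)/def2-SVP in the gas phase, in electronic energy, above the complex of the two partners. Beside it stands a barrier of 4.2 kcal/mol at ωB97M-V/def2-TZVP//B3LYP-D3(BJ)/def2-SVP in the gas phase, in electronic energy, above the complex of the two partners.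

Is this transition state early or late? Early or late is judged here by the bond orders: on average the two forming bonds have come 23% of their way at the transition state (early under 40%, late over 60%), which makes it early; the place on the way, in per cent of the stretch, is a second measure. The path has a single stage.

Turning then to C9-C4 and C2-C1 again, at 97% of the stretch of the path in which the bonds change, the electronic energy at B3LYP-D3(BJ)/def2-SVP in the gas phase is 37.5 kcal/mol below the complex of the two partners, with C9-C4 at 1.78 Å (bond order 0.86), C2-C1 at 1.60 Å (0.94). At 97% of that stretch the path is not yet at its end: the energy there lies 10.8 kcal/mol above the minimum at the product end of the path. The step comes out with a -48.3 kcal/mol reaction energy at B3LYP-D3(BJ)/def2-SVP in the gas phase, in electronic energy, between the minima at the two ends of the path. For steps of this kind the more reliable ωB97M-V/def2-TZVP puts the reaction energy about 9 kcal/mol lower than B3LYP-D3(BJ)/def2-SVP does, which would make it about -57 kcal/mol for this step.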